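I have this step, `C[n:7]1[n:3][n:2][c:4](-c2ccc(-c3cccc(Cl)c3)cc2)[n:9]1>>C[N-:7][N+:9]#[C:4]c1ccc(-c2cccc(Cl)c2)cc1.[N:3]#[N:2]`: which bonds change, how high is its barrier, and how far does that barrier depend on the kind of calculation?

Two bonds have to break, C4-N2 and N7-N3, and the two bonds that change in order are C4-N9 and N3-N2; no pair of atoms that starts apart ends up bonded, so nothing new has to be made between separate atoms. As drawn, from left to right, this step is a loss of dinitrogen from a 2,5-disubstituted tetrazole to a nitrile imine.

Start with the reactant, `C[n:7]1[n:3][n:2][c:4](-c2ccc(-c3cccc(Cl)c3)cc2)[n:9]1`. Its five-membered ring holds four nitrogens and one carbon, and going round it you meet N7, N3, N2, C4, N9 and then N7 again. N7 carries the methyl group. C4 carries a phenyl ring, and that ring bears a second phenyl ring at its para position. The second ring has a chlorine meta to the link between the two rings. N3, N2 and N9 carry no substituent, and the molecule is drawn with no formal charges. Outside the five ring atoms, no bond changes.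

Cutting C4-N2 and N7-N3 divides the ring into two fragments. One fragment is N3 and N2, which leave as dinitrogen, `[N:3]#[N:2]`, with N3-N2 drawn as a triple bond. The other is the open chain of N7, N9 and C4, `C[N-:7][N+:9]#[C:4]c1ccc(-c2cccc(Cl)c2)cc1`. In it, C4-N9 is drawn as a triple bond, N9 bears a positive formal charge, and N7 bears a negative formal charge beside its methyl group.

Barriers from the reactant at its lowest located minimum, in electronic energy, in the gas phase, on geometries optimised at B3LYP-D3(BJ)/def2-SVP. 44.1 kcal/mol at B3LYP-D3(BJ)/def2-SVP, 52.1 kcal/mol at ωB97M-V/def2-TZVP: this step's barrier moves by +8.0 kcal/mol between the two. Of its class 125 steps are computed alike: for them that move has a median of +7.9 kcal/mol, and eight of ten lie between +6.8 kcal/mol and +9.0 kcal/mol: this step lies inside that span. For a next step of this class computed alike: add the class's median to the barrier at B3LYP-D3(BJ)/def2-SVP and allow for 1.1 kcal/mol: so near the sum came to the barrier at ωB97M-V/def2-TZVP in eight of ten or more of these steps. Held against this step: the sum, 52.0 kcal/mol, lies 0.1 kcal/mol from the barrier at ωB97M-V/def2-TZVP, 52.1 kcal/mol: inside the allowance.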